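A forecaster working blind sees the structures, the bonds that change, the level of theory and the medium, and it sees no number from the calculation. The reaction as drawn is `COC(=O)[c:5]1c(=O)o[cH:8][cH:3][cH:1]1.C[C:9](C)=[CH2:6]>>COC(=O)[C@@:5]12C(=O)O[C@@H:8]([CH:3]=[CH:1]1)[C:9](C)(C)[CH2:6]2`. As drawn, from left to right, this step is a Diels-Alder reaction of a 2-pyrone with an alkene. Partner A is `COC(=O)[c:5]1[cH:1][cH:3][cH:8]oc1=O`, which bears C1, C3, C5 and C8, and partner B is `[CH2:6]=[C:9](C)C`, which bears C6 and C9.

The structures can be read directly. The six-membered ring of partner A holds one oxygen atom and a lactone carbonyl. C5 carries the ester group, and C8 is bonded to the ring oxygen. C1 and C3 lie between C5 and C8. At the other partner, C9 carries two methyl groups and C6 is a methylene end. Two bonds form, C5-C6 and C8-C9, and the ring oxygen and lactone carbonyl end up as a bridge across the product. In the drawn product, C1-C3 is a double bond, and C5-C1, C3-C8 and C6-C9 are single bonds.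

The forecaster reasoned that the ester group on C5 and the lactone carbonyl would make the ring the electron-poor partner. It reasoned that the two methyl groups on C9 would push density toward C6. The forecaster concluded that C6 should reach toward C5 as the natural match, mistaking C5 for the electrophilic end, which in this pyrone is C8. On that mistaken premise, C5-C6 should be the short bond at the transition state. C8-C9 should stay considerably longer because C9 must become quaternary and, on the same premise, the electronic drive there should be weaker. The forecaster reasoned that losing the conjugation of the ring and forming the quaternary carbon would cost energy. It expected the pairing of the partners and the ester group to compensate for that cost. The forecaster judged the transition state to be central because the gain from the new sigma bonds would be set against the lost conjugation.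

The geometry comes next. The path runs in one stage, and its saddle point has a single imaginary frequency of 483i cm-1. The optimised structure has C5-C6 measuring 2.26 Å at the transition state. The forecast of 2.08 Å for C5-C6 was 0.18 Å too short. The second forming bond appears as C8-C9 measuring 2.16 Å. The forecast of 2.75 Å for C8-C9 was 0.59 Å too long. Put side by side, C8-C9 at the transition state, 2.16 Å, is shorter than C5-C6, 2.26 Å. The motion across the saddle point involves both bonds: C5-C6 makes up 39% of the stretching of the two forming bonds in the imaginary mode, and C8-C9 makes up 61% of the stretching of the two forming bonds in the imaginary mode. Next along the path come C5-C6 measuring 1.57 Å at the product end of the path and C8-C9 measuring 1.56 Å.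

How far have the bonds come at the saddle point? For this question, charges are IAO charges and bond orders are Wiberg bond orders in the IAO basis, at B3LYP-D3(BJ)/def2-SVP. The two forming bonds stand as C5-C6 with a bond order of 0.36 at the transition state and C8-C9 with a bond order of 0.39. Within partner A, the saddle point has C1-C3 with a bond order of 1.52, C5-C1 with a bond order of 1.31 and C3-C8 with a bond order of 1.32. Within partner B, it has C6-C9 with a bond order of 1.43. Set against the two ends of the path, C5-C6 has made 38% of its change in bond order, and C8-C9 has made 41% of its change in bond order. The two forming bonds have made 39% of their change in bond order on average, with a synchronicity of 0.95 at the transition state. The blind forecast that the transition state would be central does not hold: this is an early transition state.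

The energies remain. For all of them, energies are given in electronic energy at ωB97M-V/def2-TZVP//B3LYP-D3(BJ)/def2-SVP in the gas phase, unless something else is named, and a barrier is counted from the separated molecules. Over the whole step, the calculation gives a -30.5 kcal/mol reaction energy in electronic energy between the separate, relaxed molecules of the two sides at ωB97M-V/def2-TZVP//B3LYP-D3(BJ)/def2-SVP in the gas phase.

The frontier orbitals describe the separate partners. Partner A has the HOMO of partner A at -6.9 eV at B3LYP-D3(BJ)/def2-SVP and the LUMO of partner A at -2.5 eV at B3LYP-D3(BJ)/def2-SVP. Partner B has the HOMO of partner B at -6.7 eV at B3LYP-D3(BJ)/def2-SVP and the LUMO of partner B at 0.5 eV at B3LYP-D3(BJ)/def2-SVP. Across the pair, the gap from the HOMO of partner B to the LUMO of partner A at B3LYP-D3(BJ)/def2-SVP, 4.3 eV, is smaller than the gap from the HOMO of partner A to the LUMO of partner B at B3LYP-D3(BJ)/def2-SVP, 7.4 eV.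

Pulling the saddle point apart into its two partners splits the climb into distortion and interaction. The electronic distortion energy of partner A at B3LYP-D3(BJ)/def2-SVP in the gas phase, 23.5 kcal/mol, is larger than that of partner B, 14.4 kcal/mol. The 23.5 kcal/mol of electronic energy to distort partner A, the 14.4 kcal/mol of electronic energy to distort partner B and the electronic interaction energy of -21.2 kcal/mol between them add up to the barrier of 16.7 kcal/mol in electronic energy above the separated molecules at B3LYP-D3(BJ)/def2-SVP in the gas phase. The final figure for the climb is a barrier in electronic energy above the separated molecules at ωB97M-V/def2-TZVP//B3LYP-D3(BJ)/def2-SVP in the gas phase that comes to 21.0 kcal/mol. The blind forecast of 22.0 kcal/mol for the barrier in electronic energy above the separated molecules at ωB97M-V/def2-TZVP//B3LYP-D3(BJ)/def2-SVP in the gas phase was 1.0 kcal/mol too high, which counts as a hit.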